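Student: How do these two molecules join up, and in what sequence do the new bonds appear?

Tutor: Let us begin with the drawing itself. `COC(=O)[C:7]#[N+:3][N-:9]C.CC[N:5]=[C:6]=[S:8]>>CC/[N:5]=[c:6]1\[n:9](C)[n:3][c:7](C(=O)OC)[s:8]1` In the left-hand molecule, C7 carries the methyl ester group and is joined by a triple bond to N3, which bears a formal positive charge. N3 is bonded in turn to N9, which bears a formal negative charge and a methyl group. In the second molecule, C6 is double-bonded to both N5 and S8, and N5 carries the ethyl group. On the right of the arrow stands a five-membered ring made of two carbons, two nitrogens and one sulfur, and the ethyl-bearing nitrogen stays outside that ring, double-bonded to it. The step drawn here, read from left to right, is a 1,3-dipolar cycloaddition of a nitrile imine to an isothiocyanate.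

Two bonds form to close the ring. C7-S8 is a new bond between the carbon with the ester group and sulfur; N9-C6 is a new bond between the nitrogen with the methyl group and the carbon that links N5 and S8.

Two things stay open, and we can take them one at a time as we walk the path from the reactant end. Here is the footing for the numbers: the level is B3LYP-D3(BJ)/def2-SVP in the gas phase, the energies are given in electronic energy and a barrier is counted from the complex of the two partners, unless something else is named. Bond orders are Wiberg bond orders in the IAO basis and charges are IAO charges.

Where does the transition state lie? 32% of the stretch of the path in which the bonds change lies before the transition state. Look to C7-S8 and N9-C6: at 32% of the stretch of the path in which the bonds change, the electronic energy at B3LYP-D3(BJ)/def2-SVP in the gas phase is 13.9 kcal/mol above the complex of the two partners, with C7-S8 at 2.24 Å (bond order 0.41), N9-C6 at 2.70 Å (0.10).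

How high is the barrier? The calculation gives a barrier of 13.9 kcal/mol at B3LYP-D3(BJ)/def2-SVP in the gas phase, in electronic energy, above the complex of the two partners. Beside it stands a barrier of 15.1 kcal/mol at ωB97M-V/def2-TZVP//B3LYP-D3(BJ)/def2-SVP in the gas phase, in electronic energy, above the complex of the two partners.

Which of the two new bonds has come further at the transition state? At the transition state, N9-C6 is less advanced than C7-S8.

And do the two bonds change together or one after the other? Along the path C7-S8 changes before N9-C6.

By what point has each bond made half of its change? C7-S8 has made half of its change by 39% of the stretch of the path in which the bonds change, and N9-C6 has made half of its change by 74% of that stretch. Along the path the bonds change in one stage.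

Now turn to C7-S8 and N9-C6 once more: at 98% of the stretch of the path in which the bonds change, the electronic energy at B3LYP-D3(BJ)/def2-SVP in the gas phase is 27.3 kcal/mol below the complex of the two partners, with C7-S8 at 1.77 Å (bond order 1.04), N9-C6 at 1.56 Å (0.95). The point at 98% of that stretch is not the path's end: its energy stands 11.5 kcal/mol above the minimum at the product end of the path. The step has a reaction energy of -38.8 kcal/mol at B3LYP-D3(BJ)/def2-SVP in the gas phase, in electronic energy, between the minima at the two ends of the path. With the geometries unchanged, a better level, ωB97M-V/def2-TZVP, gives this step a reaction energy of -48.2 kcal/mol.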